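A: How high is the barrier of this step, and how much does that number change with the level of theory?

B: Start with the ring of atoms in which the bonds change: at the saddle point of `C[Si](C)(C)[N:6]=[N+:7]=[N-:9].Fc1ccccc1[C:3]#[CH:8]>>C[Si](C)(C)[n:6]1[n:7][n:9][c:3](-c2ccccc2F)[cH:8]1`, the reacting atoms N6, N7, N9, C3 and C8 form a ring of five atoms. The step drawn here, read from left to right, is a 1,3-dipolar cycloaddition of an azide to an alkyne.

Look at the partners in turn. The azide `C[Si](C)(C)[N:6]=[N+:7]=[N-:9]` carries the trimethylsilyl group on N6, and its chain of nitrogens runs N6, N7, N9. The alkyne `[CH:8]#[C:3]c1ccccc1F` has the fluorophenyl group on C3 and its terminal hydrogen on C8. N6-C8 forms and N9-C3 forms in the same step, and those are the two new bonds.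

The saddle point and the minima on both sides were optimised at B3LYP-D3(BJ)/def2-SVP, and every other level is a single point on those geometries. That leaves two questions. What does each change of level do to the barrier? And what is the barrier at each level?

One convention comes before any energy: unless something else is named, barriers are counted from the separated molecules and given in electronic energy, in the gas phase, at B3LYP-D3(BJ)/def2-SVP.

Begin with the dispersion term of the geometry's own level: at B3LYP-D3(BJ)/def2-SVP, in electronic energy, the D3(BJ) dispersion term lowers the barrier, counted from the separated molecules, by 6.3 kcal/mol. Now the single points, one after another. First, going from B3LYP-D3(BJ)/def2-SVP to B3LYP/6-31G(d)//B3LYP-D3(BJ)/def2-SVP, in electronic energy in the gas phase, raises the barrier, counted from the separated molecules, by 5.3 kcal/mol. Then, going from B3LYP-D3(BJ)/def2-SVP to M06-2X/6-311+G(d,p)//B3LYP-D3(BJ)/def2-SVP, in electronic energy in the gas phase, raises the barrier, counted from the separated molecules, by 4.8 kcal/mol. And for the last one, going from B3LYP-D3(BJ)/def2-SVP to ωB97M-V/def2-TZVP//B3LYP-D3(BJ)/def2-SVP, in electronic energy in the gas phase, raises the barrier, counted from the separated molecules, by 5.2 kcal/mol.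

Now the barriers themselves, in the same order. The step starts from a barrier that comes to 17.4 kcal/mol above the separated molecules, in electronic energy at B3LYP-D3(BJ)/def2-SVP in the gas phase. Take away the dispersion term and there stands a barrier that comes to 23.7 kcal/mol above the separated molecules, in electronic energy at B3LYP/def2-SVP//B3LYP-D3(BJ)/def2-SVP in the gas phase. The next single point yields a barrier that comes to 22.7 kcal/mol above the separated molecules, in electronic energy at B3LYP/6-31G(d)//B3LYP-D3(BJ)/def2-SVP in the gas phase. After that comes a barrier that comes to 22.2 kcal/mol above the separated molecules, in electronic energy at M06-2X/6-311+G(d,p)//B3LYP-D3(BJ)/def2-SVP in the gas phase. The line closes with a barrier that comes to 22.6 kcal/mol above the separated molecules, in electronic energy at ωB97M-V/def2-TZVP//B3LYP-D3(BJ)/def2-SVP in the gas phase.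

The other end of the path is the product `C[Si](C)(C)n1cc(-c2ccccc2F)nn1`, and it raises a question of its own: what separates it from the two starting molecules at each of these levels? The step has a -70.5 kcal/mol reaction energy between the separate, relaxed molecules of the two sides, in electronic energy at B3LYP-D3(BJ)/def2-SVP in the gas phase. Take away the dispersion term and there stands a -63.8 kcal/mol reaction energy between the separate, relaxed molecules of the two sides, in electronic energy at B3LYP/def2-SVP//B3LYP-D3(BJ)/def2-SVP in the gas phase. The next single point yields a -65.4 kcal/mol reaction energy between the separate, relaxed molecules of the two sides, in electronic energy at B3LYP/6-31G(d)//B3LYP-D3(BJ)/def2-SVP in the gas phase. After that comes a -70.8 kcal/mol reaction energy between the separate, relaxed molecules of the two sides, in electronic energy at M06-2X/6-311+G(d,p)//B3LYP-D3(BJ)/def2-SVP in the gas phase. The line closes with a -70.3 kcal/mol reaction energy between the separate, relaxed molecules of the two sides, in electronic energy at ωB97M-V/def2-TZVP//B3LYP-D3(BJ)/def2-SVP in the gas phase.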